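`CC(=O)[C:6]#[N+:2][O-:5].C[C:8]#[C:9]C#N`

The ring in which the bonds change has five atoms at the saddle point, C6, N2, O5, C9 and C8, and they belong to the reaction `CC(=O)[C:6]#[N+:2][O-:5].C[C:8]#[C:9]C#N>>CC(=O)[c:6]1[n:2][o:5][c:9](C#N)[c:8]1C`. As drawn, from left to right, this step is a 1,3-dipolar cycloaddition of a nitrile oxide to an alkyne.

What does the nitrile oxide bring? In `CC(=O)[C:6]#[N+:2][O-:5]` the reacting atoms run in a chain from C6 through N2 to O5. C6 and N2 share a triple bond. N2 carries the formal positive charge, and O5, held to N2 by a single bond, carries the formal negative charge. C6 also bears an acetyl group, joined through its carbonyl carbon.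

What does the alkyne bring? In `C[C:8]#[C:9]C#N` the triple bond lies between C8 and C9, and its two ends carry different groups. C8 bears a methyl group. C9 bears a cyano group, joined through the cyano carbon.

Which atoms become bonded? As drawn, C6 pairs with C8 and O5 pairs with C9. Two bonds form, C6-C8 and O5-C9, and no bond breaks.

What is new in the product? `CC(=O)[c:6]1[n:2][o:5][c:9](C#N)[c:8]1C` holds a five-membered ring in which nitrogen and oxygen are bonded to each other. C6-N2 and C8-C9 are no longer triple bonds and are drawn as bonds of that ring. N2 and O5 bear no formal charge. The ring carries the acetyl group on C6, the methyl group on C8 and the cyano group on C9.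

Which parts stay as they were? The carbonyl of the acetyl group and the triple bond of the cyano group are drawn alike on both sides of the reaction.

Counted from the separated molecules; in this class two molecules meet at the saddle point; all at B3LYP-D3(BJ)/def2-SVP, geometries and harmonic frequencies too, as ideal gases at 298.15 K and 1 atm each. Added here are the changes in zero-point energy and thermal enthalpy and the entropy term, which is minus the temperature times the change in entropy. In electronic energy 10.4 kcal/mol, in free energy 22.7 kcal/mol: this reaction's correction comes to +12.3 kcal/mol. By itself the entropy term is +12.0 kcal/mol: two molecules that moved freely are one unit at the saddle point, and that motion is now vibration. 118 reactions of the class are counted: their median correction is +13.4 kcal/mol, and four of five run from +11.8 kcal/mol to +15.2 kcal/mol; here it lies inside that range. A margin of 1.8 kcal/mol around the electronic barrier plus 13.4 kcal/mol took in at least four in five of these reactions: keep it for a further reaction. This reaction's own sum, 23.8 kcal/mol, misses the computed 22.7 kcal/mol by 1.1 kcal/mol: inside the margin.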